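A: The forecaster saw the structures and the bonds that change, and it saw no number of the calculation.

B: Show me the drawing.

A: Here is the step as drawn: `Oc1cc2cc(C(c3cc4cnc[n:5]c4[nH]3)=O)[nH]c2cc1.C(=C)[CH2:3][Br:6]>>c1c2cc(ccc2[nH]c1C(c1cc2c([n+:5]([CH2:3]C=C)cnc2)[nH]1)=O)O.[Br-:6]`

The step is an SN2 attack on an alkyl halide by a pyridine-type nitrogen.

B: What can anyone read off that?

A: N5 is a ring nitrogen, and a second nitrogen stands in the same ring. C3 is the methylene carbon between the vinyl group and the bromine. N5-C3 forms and C3-Br6 breaks. The left side holds two neutral partners, and the right side holds a cation and a bromide anion.

B: What did the forecaster make of the barrier?

A: The forecaster reasoned that the partners must pay for separating charge through attraction within the pair and through delocalization. It expected the second ring nitrogen and the ketone to make N5 a weaker nucleophile than a simple pyridine, while the fused pyrrole ring should partly offset this. The forecaster thought the large framework could spread the positive charge. It reasoned that the vinyl group beside C3 should lower the barrier. It thought the pyrrole hydrogen might hold the bromine in the reactants, and that would add to the apparent barrier.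

B: And the transition state?

A: The forecaster pictured a late one. It expected C3-Br6 to be well stretched. It expected N5-C3 to be fairly advanced.

B: What lies behind the numbers that come next?

A: OrbMol v2 (a neural network potential) provided the coordinates and energies. Barriers start from the complex of both partners, as gas-phase electronic energy, unless noted.

B: How high is it, then?

A: The computation shows a barrier of 32.9 kcal/mol. The blind forecast of 23.0 kcal/mol for the barrier was 9.9 kcal/mol too low. The path began from a single initial conformer.

B: What do the bonds look like at the saddle point?

A: Wiberg bond orders and charges stem from GFN2-xTB. The optimised structure has an N5-C3 bond order of 0.33 in the transition structure beside a C3-Br6 bond order of 0.42.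

B: Where does the charge stand in that structure?

A: On the two partners, the substrate has given up charge at the saddle point, and the allyl bromide has taken up charge at the transition state.

B: What angle does the structure have at C3?

A: The saddle point shows N5-C3-Br6 at 147° in the transition structure.

B: Now the carbon-bromine distance.

A: The reactants show C3-Br6 at 1.97 Å at the reactant end of the path, and the saddle point shows C3-Br6 measuring 2.61 Å in the transition state. The forecast of 2.50 Å for C3-Br6 was 0.11 Å too short.

B: And the bond to nitrogen?

A: The product has N5-C3 measuring 1.50 Å in the path's last minimum, and the saddle point has N5-C3 at 1.99 Å in the transition structure. The forecast of 2.03 Å for N5-C3 ended up 0.04 Å too long. The potential imitates ωB97M-V/def2-TZVPD.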